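`c1ccc([CH:7]=[N+:5]=[N-:9])cc1.FC(F)[C:4]#[CH:2]>>FC(F)[C:4]1=[CH:2][C@@H:7](c2ccccc2)[N:5]=[N:9]1`

`CN(C)C(=O)[CH:7]=[N+:5]=[N-:9].FC(F)[C:4]#[CH:2]>>CN(C)C(=O)[C@H:7]1[N:5]=[N:9][C:4](C(F)F)=[CH:2]1`

The pair shown is made of two reactions of a single class: each time, from left to right as drawn, a 1,3-dipolar cycloaddition of a diazo compound to an alkyne.

One change separates the two: the group on C7, a phenyl ring in the phenyl member and a dimethylcarbamoyl group, attached through its carbonyl carbon, in the dimethylcarbamoyl member. Left-hand side, each member: two molecules. One is the diazo compound, with C7 carrying a hydrogen and the varied group and doubly bonded to N5, and N5 doubly bonded to N9; N5 is drawn with a positive formal charge, N9 with a negative one. The other is the same alkyne each time, C2 and C4 triply bonded, with a hydrogen on C2 and a difluoromethyl group on C4. Right-hand side, each member: one molecule, a five-membered ring of C7, N5, N9, C4 and C2, with no formal charges. Two bonds are new, C7-C2 and N9-C4. No bond is gone between any two atoms: C7-N5 drops to a single bond, and C2-C4, triple on the left, is a double bond on the right. The varied group sits directly on C7 on each side, an atom whose bonds change; on the right C7 is the one saturated ring carbon, between N5 and C2.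

The structures of reactants and products were optimised once, at B3LYP-D3(BJ)/def2-SVP, and both levels use them; a difference of 1.0 kcal/mol or less is too close to call; above that, the lower reaction energy is the more negative or less positive one; right-hand side less left-hand side, taken between the separate, relaxed molecules of the two sides: that is either member's reaction energy; gas phase and electronic energy are common to the four reaction energies.

For the reaction energy at B3LYP-D3(BJ)/def2-SVP the calculation returns -52.5 kcal/mol for the phenyl member and -52.9 kcal/mol for the dimethylcarbamoyl member; with a difference of 0.4 kcal/mol no lower member is named.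

The reaction energies at B3LYP-D3(BJ)/def2-TZVP are -47.5 kcal/mol (the phenyl member) and -46.3 kcal/mol (the dimethylcarbamoyl member): the phenyl member is lower in reaction energy by 1.2 kcal/mol.

Run the dimethylcarbamoyl member's reaction forwards and the phenyl member's backwards, on paper: the energy of that exchange is the dimethylcarbamoyl member's reaction energy less the phenyl member's.

The shifts from B3LYP-D3(BJ)/def2-SVP to B3LYP-D3(BJ)/def2-TZVP are +5.0 kcal/mol (the phenyl member) and +6.6 kcal/mol (the dimethylcarbamoyl member); that takes the difference from -0.4 kcal/mol to +1.2 kcal/mol: a change of 1.6 kcal/mol.

In this class, where 329 pairs of 315 reactions are counted, signs aside, the median is 5.2 kcal/mol for a reaction energy's shift and 0.6 kcal/mol for a difference's change, and 1.2 kcal/mol bounds the change in eight pairs out of ten; for the 261 pairs that can be ranked at B3LYP-D3(BJ)/def2-SVP, the ranking at B3LYP-D3(BJ)/def2-TZVP is the same in 228, reversed in 3 and too close to call in 30; the pairs counted for the class include this pair.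

Looking ahead to the next pair of this class, take the difference at B3LYP-D3(BJ)/def2-TZVP to be its value at B3LYP-D3(BJ)/def2-SVP: within 1.2 kcal/mol of that value eight times out of ten; the ranking is kept in 228 of 261 ranked pairs; single reaction energies are shifted at least twice as much, 5.2 kcal/mol against 0.6 kcal/mol in the median; what is measured is the change of level, not the error of either level.

For this pair the rule is off by 1.6 kcal/mol, a miss outside the 1.2 kcal/mol that covers eight pairs in ten; and a ranking is possible at B3LYP-D3(BJ)/def2-TZVP (the phenyl member lower) but not at B3LYP-D3(BJ)/def2-SVP.

How often such an estimate holds was counted on some computed cases of the class; for further cases it may hold less often.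

With the geometries unchanged, a better level, ωB97M-V/def2-TZVP, gives reaction energies of -56.4 kcal/mol for the phenyl member and -53.6 kcal/mol for the dimethylcarbamoyl member.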